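Question: for `O=[CH:4][CH2:1][CH:7]1CC1>>C1C[C:7]1=[CH2:1].O=[CH2:4]`, how high is the barrier, how long are the two bonds to H7 at the saddle point, and what does the transition state look like?

The forecaster thought at once of a four-centre fragmentation. It reasoned that a compact cycle of reacting atoms should make the electron reorganisation unfavourable, so a very high barrier was expected. The forecaster argued that the bond from the three-membered ring to H7 should be stronger than an ordinary tertiary one because of its high s character, so the hydrogen would be harder to remove. It thought that the acyl fragment could help somewhat, since this fragment should carry radical or anionic character reasonably well. Balancing these, the forecaster concluded on a value in the upper part of the range it expected for steps of this kind. For the geometry, the forecaster pictured the hydrogen between its two carbon atoms. It reasoned that the hydrogen should lean toward the formyl carbon because the step was expected to cost energy. The forecaster assumed that the small bridging arrangement would keep both distances long. The forecaster expected the carbon-carbon bond to be strongly stretched at the saddle point, and it judged from this and from the expected energy cost that the transition state would be late.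

What the drawn structures show is this. In the reactant `O=[CH:4][CH2:1][CH:7]1CC1` the formyl carbon C4 is bonded to the methylene carbon C1, and C1 is bonded to the ring carbon C7, which bears H7. C4-H7 forms, C7-H7 breaks, C4-C1 breaks, and C1-C7 rises to a double bond. The products are `C=C1CC1` and `C=O`. The reacting atoms form a ring of four atoms at the transition state.

The data set of Grambow, Pattanaik and Green gives the saddle point and the energies at ωB97X-D3/def2-TZVP: electronic energies in the gas phase, each side as the set optimised it, the molecules of a side together as one complex. Ours, at B3LYP-D3(BJ)/def2-SVP on the set's geometries, are the bond orders (Wiberg, IAO basis), the IAO charges and any energy named at that level. The set checked that the motion of the imaginary mode fits the bonds that change, and it reports no path followed down from the saddle point.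

The hydrogen comes up for inspection now. The optimised structures have a C4-H7 distance of 1.21 Å at the transition state, set beside a C4-H7 distance of 1.11 Å in the products' complex. On this forming bond, the blind forecast of 1.40 Å for C4-H7 at the transition state came out 0.19 Å too long. The breaking bond to hydrogen shows a C7-H7 distance of 1.08 Å in the reactant and a C7-H7 distance of 1.59 Å at the transition state. The forecast of 1.50 Å for C7-H7 came out 0.09 Å too short, which counts as a hit. The carbon-carbon bond has a C4-C1 distance of 1.51 Å in the reactant and a C4-C1 distance of 1.79 Å at the transition state.

How far has each bond come? By bond order, C4-H7 has made 69% of its change in bond order, and C7-H7 has made 79% of its change in bond order. For the third bond, C4-C1 has made 44% of its change in bond order. Over all of them, the three forming and breaking bonds have made 64% of their change in bond order on average. As to the look of the saddle point, the blind forecast that the transition state would be late holds: the saddle point is late.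

Now the energies. The calculation finds a 39.2 kcal/mol reaction energy. The way back has a reverse barrier above the products' complex that comes to 47.1 kcal/mol. In the forward direction there is a barrier above the reactant that comes to 86.3 kcal/mol. Here the blind forecast of 95.0 kcal/mol for the barrier came out 8.7 kcal/mol too high.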